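How high is the barrier of this step, and which of the many numbers quoted for one saddle point is the barrier?

Let us begin with the drawing: `O=c1o[cH:5][cH:7][cH:8][cH:2]1.FC(F)(F)[CH:4]=[CH2:3]>>O=C1O[C@@H:5]2[CH:7]=[CH:8][C@H:2]1[C@@H:4](C(F)(F)F)[CH2:3]2`. In the ring, C5 sits next to the ring oxygen, C2 sits next to the carbonyl carbon, and C7 and C8 lie between them. On the alkene, C4 bears the trifluoromethyl group and C3 is a methylene end.

The step drawn here, read from left to right, is a Diels-Alder reaction of a 2-pyrone with an alkene.

Two bonds form, C2-C4 and C5-C3. C8-C7 rises to a double bond, and C2-C8, C5-C7 and C4-C3 drop to single bonds.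

The forecaster reasoned that the ring oxygen and the carbonyl would give the ring carbons a partly delocalised character. It expected the loss of that conjugation to cost more than in a simple open-chain diene. The forecaster thought the trifluoromethyl group would be only a moderate activator. The forecaster expected a barrier clearly above that of an unhindered diene with an activated alkene. The forecaster reasoned that turning two pi bonds into two sigma bonds should release much energy. It expected the lost conjugation and the bridged product to give part of that back. It expected the step to end moderately downhill.

Now for numbers. Unless something else is named, barriers are counted from the separated molecules and given in electronic energy, in the gas phase, at ωB97M-V/def2-TZVP//B3LYP-D3(BJ)/def2-SVP.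

The calculation finds a 19.3 kcal/mol barrier in electronic energy above the separated molecules at ωB97M-V/def2-TZVP//B3LYP-D3(BJ)/def2-SVP in the gas phase. The blind forecast of 28.0 kcal/mol for the barrier in electronic energy above the separated molecules at ωB97M-V/def2-TZVP//B3LYP-D3(BJ)/def2-SVP in the gas phase came out 8.7 kcal/mol too high.

That is the bare electronic figure, so let us change the kind of energy one term at a time. Zero-point energy is the vibrational energy that a molecule keeps even at absolute zero. With that term included, the saddle point has a 20.7 kcal/mol barrier in electronic energy with zero-point energy above the separated molecules at ωB97M-V/def2-TZVP//B3LYP-D3(BJ)/def2-SVP in the gas phase. The barrier, counted from the separated molecules, rises by 1.4 kcal/mol when electronic energy with zero-point energy takes the place of electronic energy at B3LYP-D3(BJ)/def2-SVP in the gas phase.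

Enthalpy is the next kind, with a 20.0 kcal/mol barrier in enthalpy above the separated molecules at ωB97M-V/def2-TZVP//B3LYP-D3(BJ)/def2-SVP in the gas phase. The barrier, counted from the separated molecules, moves by 0.7 kcal/mol when enthalpy takes the place of electronic energy at B3LYP-D3(BJ)/def2-SVP in the gas phase: the two values count as about the same.

Free energy comes next, and here the same saddle point carries a 34.3 kcal/mol barrier in free energy (harmonic, 1 atm) above the separated molecules at ωB97M-V/def2-TZVP//B3LYP-D3(BJ)/def2-SVP in the gas phase. The barrier, counted from the separated molecules, rises by 15.0 kcal/mol when free energy (harmonic, 1 atm) takes the place of electronic energy at B3LYP-D3(BJ)/def2-SVP in the gas phase. The treatment of low modes gives a 34.7 kcal/mol barrier in free energy (low modes after Grimme, 1 atm) above the separated molecules at ωB97M-V/def2-TZVP//B3LYP-D3(BJ)/def2-SVP in the gas phase. The other standard state gives a 32.4 kcal/mol barrier in free energy (harmonic, 1 M) above the separated molecules at ωB97M-V/def2-TZVP//B3LYP-D3(BJ)/def2-SVP in the gas phase and a 32.9 kcal/mol barrier in free energy (low modes after Grimme, 1 M) above the separated molecules at ωB97M-V/def2-TZVP//B3LYP-D3(BJ)/def2-SVP in the gas phase.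

Now keep the structures and vary the level instead. One set of structures, the saddle point and the minima on both sides as optimised at B3LYP-D3(BJ)/def2-SVP, gives a barrier in electronic energy above the separated molecules in the gas phase of 14.4 kcal/mol at B3LYP-D3(BJ)/def2-SVP, 23.7 kcal/mol at B3LYP/6-31G(d), 18.8 kcal/mol at M06-2X/def2-TZVP, 20.1 kcal/mol at ωB97X-D/6-311+G(d,p) and 19.3 kcal/mol at ωB97M-V/def2-TZVP. Take each in turn against the level of the geometry: in electronic energy in the gas phase, the change from B3LYP-D3(BJ)/def2-SVP to B3LYP/6-31G(d)//B3LYP-D3(BJ)/def2-SVP raises the barrier, counted from the separated molecules, by 9.3 kcal/mol. Next, in electronic energy in the gas phase, the change from B3LYP-D3(BJ)/def2-SVP to M06-2X/def2-TZVP//B3LYP-D3(BJ)/def2-SVP raises the barrier, counted from the separated molecules, by 4.4 kcal/mol. Then, in electronic energy in the gas phase, the change from B3LYP-D3(BJ)/def2-SVP to ωB97X-D/6-311+G(d,p)//B3LYP-D3(BJ)/def2-SVP raises the barrier, counted from the separated molecules, by 5.7 kcal/mol.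

Where does the step lead?

The step has a -32.7 kcal/mol reaction energy in electronic energy between the separate, relaxed molecules of the two sides at ωB97M-V/def2-TZVP//B3LYP-D3(BJ)/def2-SVP in the gas phase. The blind forecast of -22.0 kcal/mol for the reaction energy in electronic energy between the separate, relaxed molecules of the two sides at ωB97M-V/def2-TZVP//B3LYP-D3(BJ)/def2-SVP in the gas phase came out 10.7 kcal/mol too high. The path has a -27.9 kcal/mol reaction energy in electronic energy between the minima at the two ends of the path at ωB97M-V/def2-TZVP//B3LYP-D3(BJ)/def2-SVP in the gas phase. The geometry's own level gives a -22.7 kcal/mol reaction energy in electronic energy between the minima at the two ends of the path at B3LYP-D3(BJ)/def2-SVP in the gas phase.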